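`COC[C:6]([C-:2](C#N)[N+:5](C(C)C)=[CH2:4])=[O:3]`

Let us begin at one spot on the board: C6, the carbonyl carbon, and the group that sits on it. We try five groups at that position: methoxymethyl, cyclopropyl, (methoxycarbonyl)methyl, isopropyl and propyl. The rest of the molecule stays the same throughout, and we can draw one member in full and keep the others beside it. Here is the methoxymethyl member: `COC[C:6]([C-:2](C#N)[N+:5](C(C)C)=[CH2:4])=[O:3]>>COC[C:6]1=[C:2](C#N)[N:5](C(C)C)[CH2:4][O:3]1`. We are going to talk about bonds changing along this path, and the bond orders are of Wiberg's kind, in the IAO basis, at B3LYP-D3(BJ)/def2-SVP.

Let us read the left side slowly. C2 carries a formal negative charge and the cyano group. N5 carries a formal positive charge and an isopropyl group, and it is double-bonded to C4, a methylene end. C2 is also bonded to C6, and C6 is double-bonded to O3. Now the right side. The product as drawn has a five-membered ring with one oxygen, one nitrogen and three carbons. Going round it, we meet C2, C6, O3, C4 and N5. One new bond closes that ring: C4-O3 forms. As drawn, the other bonds shift as well: C2-C6 rises to a double bond, N5-C4 drops to a single bond, and C6-O3 drops to a single bond. The formal charges are gone on the right, and every atom keeps the neighbours it had on the left. All five members share this one closure.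

What differs, then? Let us put the other four reactants on the board: `[CH2:4]=[N+:5]([C-:2](C#N)[C:6](=[O:3])C1CC1)C(C)C`, `[CH2:4]=[N+:5]([C-:2](C#N)[C:6](=[O:3])CC(=O)OC)C(C)C`, `[CH2:4]=[N+:5]([C-:2](C#N)[C:6](=[O:3])C(C)C)C(C)C` and `[CH2:4]=[N+:5]([C-:2](C#N)[C:6](=[O:3])CCC)C(C)C`. In each, the varied group is bonded to C6, and C6 is bonded to O3, the oxygen that takes up the new bond. The group never touches C4 or N5 directly. We can sort the members by the atom that stands directly on C6. In the methoxymethyl, (methoxycarbonyl)methyl and propyl members, that atom is a methylene carbon. The methylene carries a methoxy oxygen in the first of these, an ester group in the second and a plain ethyl chain in the third. In the isopropyl and cyclopropyl members, the atom on C6 bears one hydrogen and two other carbons. In the isopropyl group those two carbons are methyl groups. In the cyclopropyl group they are bonded to each other, closing a three-membered ring.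

That leaves three questions for us. How high is the climb to the saddle point in each member? Does anything else change from member to member along with it? And how far has C4-O3 come at that point?

We need a convention for the energies, and unless something else is named, an energy here is an electronic energy at ωB97M-V/def2-TZVP on geometries from B3LYP-D3(BJ)/def2-SVP in the gas phase and a barrier is counted from the reactant at its lowest located minimum. Let us take the members in pairs. For the methoxymethyl and cyclopropyl groups, the barrier in electronic energy above the reactant at its lowest located minimum at ωB97M-V/def2-TZVP//B3LYP-D3(BJ)/def2-SVP in the gas phase for the methoxymethyl member, 6.6 kcal/mol, and that for the cyclopropyl member, 6.1 kcal/mol, are about the same. Turning to the (methoxycarbonyl)methyl and isopropyl groups, the barrier in electronic energy above the reactant at its lowest located minimum at ωB97M-V/def2-TZVP//B3LYP-D3(BJ)/def2-SVP in the gas phase for the (methoxycarbonyl)methyl member, 6.5 kcal/mol, and that for the isopropyl member, 7.1 kcal/mol, are about the same. That leaves the propyl group, where the calculation arrives at a barrier for the propyl member of 5.4 kcal/mol in electronic energy above the reactant at its lowest located minimum at ωB97M-V/def2-TZVP//B3LYP-D3(BJ)/def2-SVP in the gas phase. What separates the five is a range of 1.7 kcal/mol between the lowest and the highest value of the barrier in electronic energy above the reactant at its lowest located minimum at ωB97M-V/def2-TZVP//B3LYP-D3(BJ)/def2-SVP in the gas phase in the series.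

Now we bring in a second quantity, the energy of the whole closure, from the open reactant to the ring. Does the reaction energy change from member to member along with the barrier? In rising order of the reaction energy in electronic energy between the reactant and the product, each at its lowest located minimum at ωB97M-V/def2-TZVP//B3LYP-D3(BJ)/def2-SVP in the gas phase: the propyl member, -11.1 kcal/mol, and the methoxymethyl member, -10.4 kcal/mol, about the same; the (methoxycarbonyl)methyl member, -9.1 kcal/mol, and the isopropyl member, -9.1 kcal/mol, and the cyclopropyl member, -8.6 kcal/mol, about the same.

Next comes one length. The two atoms of the new bond are C4 and O3, and each member has its own separation of them at the saddle point. How far apart do they stand? For the first pair on our board, the optimised structures have a C4-O3 distance of 2.01 Å at the transition state of the methoxymethyl member and a C4-O3 distance of 2.00 Å at the transition state of the cyclopropyl member. For the remaining three, we write down a C4-O3 distance of 1.99 Å at the transition state of the (methoxycarbonyl)methyl member, a C4-O3 distance of 2.03 Å at the transition state of the isopropyl member and a C4-O3 distance of 2.03 Å at the transition state of the propyl member.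

One last mark goes on the board. Where does the saddle point stand on the way from the open reactant to the ring? The transition state is early in all five members.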